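What exactly changes in this molecule when its silyl group leaves nitrogen?

Start with the groups around the reacting atoms, as drawn in `COc1cccc([C:2](=[O:9])[N:1](C)[SiH3:7])c1>>COc1cccc(/[C:2]([O:9][SiH3:7])=[N:1]\C)c1`. N1 is an amide nitrogen with three substituents: a methyl group, the silyl group, whose silicon Si7 carries three hydrogens, and the carbonyl carbon C2. C2 has O9 as its carbonyl oxygen and, as its third neighbour, a carbon of a benzene ring. That ring also carries a methoxy group, meta to the ring carbon that bears C2. In the reactant O9 is bonded to C2 alone, and neither molecule has a formal charge. Count along the chain and Si7 stands three bonds from O9: Si7 to N1, N1 to C2, C2 to O9.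

As drawn, from left to right, this step is a 1,3-shift of a silyl group from nitrogen to oxygen.

Now take the bonds one at a time. One bond forms: the new Si7-O9 bond joins the silicon to the carbonyl oxygen. One bond breaks: the Si7-N1 bond is lost, and the silicon takes its three hydrogens with it. The two bonds between them change in kind. N1-C2 rises to a double bond, and C2-O9 drops to a single bond.

In the product, O9 bears Si7 and C2, and N1 bears the methyl group and a double bond to C2. C2 still carries the benzene ring, and the ring and its methoxy group take no part in any of these bond changes.

Both barriers are electronic energies in the gas phase, counted from the reactant at its lowest located minimum, on geometries from B3LYP-D3(BJ)/def2-SVP.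

From B3LYP/def2-SVP to B3LYP-D3(BJ)/def2-SVP this step's barrier goes from 10.2 kcal/mol to 11.2 kcal/mol: by +1.0 kcal/mol.

The 137 steps of its class computed alike show +1.0 kcal/mol in the median for that change, eight of ten between +0.6 kcal/mol and +1.5 kcal/mol: this step lies inside that span.

For a next step of this class computed alike: add the class's median to the barrier at B3LYP/def2-SVP and allow for 0.5 kcal/mol: in eight of ten or more of these steps the sum lay that near the barrier at B3LYP-D3(BJ)/def2-SVP.

On this step itself 10.2 kcal/mol with the median added gives 11.2 kcal/mol, 0.0 kcal/mol from the 11.2 kcal/mol at B3LYP-D3(BJ)/def2-SVP: within that allowance; without the median added the miss is 1.0 kcal/mol; this step is one of the 137 steps counted.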